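`C[SiH2:6][C:9](C1CC1)=[O:1]`

What has to be known before any energy is named? Start with the atoms. Si6 carries a methyl group and two hydrogens and is bonded to the carbonyl carbon C9. C9 also carries a cyclopropyl ring and is double-bonded to O1. The step as drawn is `C[SiH2:6][C:9](C1CC1)=[O:1]>>C[SiH2:6][O:1][C:9]C1CC1`. The step drawn here, read from left to right, is a 1,2-shift of silicon from carbon to oxygen in an acylsilane.

Which bonds have to change? The two sides of the drawing answer that. Si6-O1 forms, Si6-C9 breaks, and C9-O1 drops to a single bond. On the right, C9 has two bonds drawn to it, one to O1 and one to the cyclopropyl ring, and Si6 keeps its methyl group and its two hydrogens.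

What does this change cost, and how much of the answer belongs to the method? The saddle point and the minima on both sides were optimised at B3LYP-D3(BJ)/def2-SVP in the gas phase, and every other level here is a single point on those geometries. Two questions stay open. How high is the barrier at the level of the geometry itself? And how far does that number differ when the same structures are taken to other levels?

Unless something else is named, an energy here is an electronic energy at B3LYP-D3(BJ)/def2-SVP in the gas phase and a barrier is counted from the reactant at its lowest located minimum. For the saddle point of this step, the calculation arrives at a barrier of 35.7 kcal/mol at B3LYP-D3(BJ)/def2-SVP in the gas phase, in electronic energy, above the reactant at its lowest located minimum. Is that number tied to the level that produced the geometry? A sceptic takes the same structures elsewhere and asks again. The first single point comes to a barrier of 32.0 kcal/mol at B3LYP/6-31G(d)//B3LYP-D3(BJ)/def2-SVP in the gas phase, in electronic energy, above the reactant at its lowest located minimum. What does the next level make of the same saddle point? Its answer is a barrier of 31.7 kcal/mol at B3LYP-D3(BJ)/def2-TZVP//B3LYP-D3(BJ)/def2-SVP in the gas phase, in electronic energy, above the reactant at its lowest located minimum. And the remaining level, with its own functional and its own basis set? There the step has a barrier of 35.4 kcal/mol at ωB97X-D/6-311+G(d,p)//B3LYP-D3(BJ)/def2-SVP in the gas phase, in electronic energy, above the reactant at its lowest located minimum.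

The barrier is one of two numbers to check. What separates the right-hand structure from the left-hand one? The step as drawn comes with a reaction energy of 31.3 kcal/mol at B3LYP-D3(BJ)/def2-SVP in the gas phase, in electronic energy, between the reactant and the product, each at its lowest located minimum. The first single point has a reaction energy of 28.8 kcal/mol at B3LYP/6-31G(d)//B3LYP-D3(BJ)/def2-SVP in the gas phase, in electronic energy, between the reactant and the product, each at its lowest located minimum. The second has a reaction energy of 27.0 kcal/mol at B3LYP-D3(BJ)/def2-TZVP//B3LYP-D3(BJ)/def2-SVP in the gas phase, in electronic energy, between the reactant and the product, each at its lowest located minimum. The third has a reaction energy of 30.6 kcal/mol at ωB97X-D/6-311+G(d,p)//B3LYP-D3(BJ)/def2-SVP in the gas phase, in electronic energy, between the reactant and the product, each at its lowest located minimum.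

How large is each difference in the barrier, set against the level of the geometry? Take the levels in the same order. In electronic energy in the gas phase, the change from B3LYP-D3(BJ)/def2-SVP to B3LYP/6-31G(d)//B3LYP-D3(BJ)/def2-SVP lowers the barrier, counted from the reactant at its lowest located minimum, by 3.7 kcal/mol. Next, in electronic energy in the gas phase, the change from B3LYP-D3(BJ)/def2-SVP to B3LYP-D3(BJ)/def2-TZVP//B3LYP-D3(BJ)/def2-SVP lowers the barrier, counted from the reactant at its lowest located minimum, by 4.0 kcal/mol. Finally, in electronic energy in the gas phase, the change from B3LYP-D3(BJ)/def2-SVP to ωB97X-D/6-311+G(d,p)//B3LYP-D3(BJ)/def2-SVP moves the barrier, counted from the reactant at its lowest located minimum, by 0.3 kcal/mol: the two values count as about the same.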